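`C1CC[CH:9]=[C:1]([CH:3]=[CH2:5])C1.N#C[C:7]#[CH:8]`

The bonds to make are C5-C7 and C9-C8, in the step `C1CC[CH:9]=[C:1]([CH:3]=[CH2:5])C1.N#C[C:7]#[CH:8]>>N#C[C:7]1=[CH:8][C@@H:9]2CCCC[C:1]2=[CH:3][CH2:5]1`. No bond is drawn as breaking outright. C1-C9 and C5-C3 each drop to a single bond, C3-C1 rises to a double bond, and C7-C8 drops from triple to double. C7 carries the cyano group and C8 keeps its hydrogen. C9 comes out as a stereocentre with one hydrogen on it. The new ring runs C5, C7, C8, C9, C1, C3, six atoms in all, and it shares C1-C9 with the six-membered ring already present in the reactant.

As drawn, from left to right, this step is a Diels-Alder reaction with an alkyne as the dienophile.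

Note on the structures: the saddle point and the minima on both sides were optimised at B3LYP-D3(BJ)/def2-SVP, and every other level here is a single point on those geometries. At the saddle point the reacting atoms form a ring of six atoms.

Open questions for this one saddle point: how high is the barrier at each level, and how far does the number differ from one level to the next? Unless something else is named, barriers are counted from the separated molecules and given in electronic energy, in the gas phase, at B3LYP-D3(BJ)/def2-SVP. The calculation starts with a barrier of 12.1 kcal/mol at B3LYP-D3(BJ)/def2-SVP in the gas phase, in electronic energy, above the separated molecules. The next single point yields a barrier of 11.9 kcal/mol at PBE0-D3(BJ)/def2-TZVP//B3LYP-D3(BJ)/def2-SVP in the gas phase, in electronic energy, above the separated molecules. The remaining single point has a barrier of 18.3 kcal/mol at ωB97M-V/def2-TZVP//B3LYP-D3(BJ)/def2-SVP in the gas phase, in electronic energy, above the separated molecules.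

What do the same three levels give for the whole step, reactants to product? The optimised structures come with a -68.1 kcal/mol reaction energy at B3LYP-D3(BJ)/def2-SVP in the gas phase, in electronic energy, between the separate, relaxed molecules of the two sides. The next single point yields a -73.1 kcal/mol reaction energy at PBE0-D3(BJ)/def2-TZVP//B3LYP-D3(BJ)/def2-SVP in the gas phase, in electronic energy, between the separate, relaxed molecules of the two sides. The remaining one has a -68.4 kcal/mol reaction energy at ωB97M-V/def2-TZVP//B3LYP-D3(BJ)/def2-SVP in the gas phase, in electronic energy, between the separate, relaxed molecules of the two sides.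

Back to the barrier, for the shifts against the geometry's own level, taken in the same order. First comes the nearer pairing in the list of names: set against B3LYP-D3(BJ)/def2-SVP, PBE0-D3(BJ)/def2-TZVP//B3LYP-D3(BJ)/def2-SVP moves the barrier, counted from the separated molecules, by 0.2 kcal/mol: the two values count as about the same; both barriers are in electronic energy in the gas phase. Then the other single point: set against B3LYP-D3(BJ)/def2-SVP, ωB97M-V/def2-TZVP//B3LYP-D3(BJ)/def2-SVP raises the barrier, counted from the separated molecules, by 6.2 kcal/mol; both barriers are in electronic energy in the gas phase.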